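Begin at the reactant end of the path, before any bond has started to change. You have two molecules on the left of the arrow and one on the right: `O=[C:9]=[CH:5]Cl.CC[C:7](C)=[C:3]=O>>CC[C@:7]1(C)[C:9](=O)[C@H:5](Cl)[C:3]1=O`. As drawn, from left to right, this step is a [2+2] cycloaddition of two ketenes to a cyclobutane-1,3-dione.

What are you looking at on the left? Each molecule is a ketene: a carbon-carbon double bond that shares its central carbon with a carbon-oxygen double bond. In chloroketene the central carbon is C9 and the end carbon is C5, which carries a chlorine and a hydrogen. In ethylmethylketene the central carbon is C3 and the end carbon is C7, which carries a methyl group and an ethyl group. C9 and C3 each carry only their oxygen and their neighbouring carbon.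

Which bonds must change? Read the labels across the arrow. On the right C5 is bonded to C3 and C7 is bonded to C9, so C5-C3 forms and C9-C7 forms. Each new bond joins the end carbon of one partner to the central carbon of the other. C5-C9 drops to a single bond, and C7-C3 drops to a single bond. No bond breaks as drawn. The chlorine and the hydrogen stay on C5, the methyl and ethyl groups stay on C7, and C9 and C3 keep their oxygens as carbon-oxygen double bonds.

And what stands on the right? Follow the atoms round: C7, C9, C5, C3, and back to C7, a four-membered ring of carbons. C9 and C3 are the two ketone carbons, with C5 on one side between them and C7 on the other. C5 now has four neighbours: chlorine, hydrogen, C9 and C3. C7 has four as well: the methyl group, the ethyl group, C9 and C3. The product is drawn with a defined stereocentre at each of these two carbons.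

At B3LYP-D3(BJ)/def2-SVP in the gas phase: electronic energies, counted from the complex of the two partners; a bond's progress is the share made of its change in Wiberg bond order between the path's two ends. 22.7 kcal/mol is the barrier, -28.7 kcal/mol the reaction energy. The saddle point in numbers: C5-C3 1.86 Å (bond order 0.48) and C9-C7 2.87 Å (bond order 0.11). At the saddle point the two forming bonds have come 32% of their way on the mean; its class, 68 steps computed alike, has a median of 39%, with eight of ten from 29% to 47%: this step lies inside that span. Cut in two at their median reaction energy, -27.8 kcal/mol, these steps part so: the more downhill half has its saddle points at a median of 33%, the other half at 43%: in this class the bonds have come less far at the saddle points of the more downhill steps; this step is of the more downhill half. Beside two other classes computed alike, from the most downhill on, each with its median reaction energy and the median of how far the bonds have come at its saddle points: 1,461 steps of the kind a 1,3-dipolar cycloaddition of a nitrile oxide to an alkene: -34.6 kcal/mol, 26%; this step's own class, 68 steps: -27.8 kcal/mol, 39%; 284 steps of the kind a four-electron ring opening of a 1-azetine: -6.2 kcal/mol, 46%. Of every 100 steps of this step's class 99 have the bond in C5-C3's place further along at the saddle point, 1 the one in C9-C7's place, and in 0 the two are level or no call can be made; in this step C5-C3 is the further along. Within 10 points of the median of this step's class: there lie eight of ten or more of its steps, and so much a next step of the class has to allow for; less far the more downhill that next step is. At the more reliable ωB97M-V/def2-TZVP the median reaction energy for the 1,3-dipolar cycloaddition of a nitrile oxide to an alkene would be about -45 kcal/mol in place of -34.6 kcal/mol.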